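I start with the bonds that change in `N#C[c:4]1[cH:2][cH:6]o[cH:5]1.CC1(C)CC(C)(C)[C:1]1=[S:3]>>CC1(C)CC(C)(C)[C:1]12[C@H:6]1O[C@H:5]([C:4](C#N)=[CH:2]1)[S:3]2`. C6-C1 forms. C5-S3 forms. Those are the two new bonds, and they join the two molecules. C1-S3 drops to a single bond. Inside the five-membered ring of `N#C[c:4]1[cH:2][cH:6]o[cH:5]1`, C6-C2 drops to a single bond, C4-C5 drops to a single bond, and C2-C4 rises to a double bond. C5 and C6 are the two ring carbons joined to the oxygen, and that oxygen ends up bridging them. C4 carries the cyano group. C1 of `CC1(C)CC(C)(C)C1=S` is a member of a four-membered ring, flanked by two carbons that each carry two methyl groups.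

As drawn, from left to right, this step is a hetero-Diels-Alder reaction of a diene with a thiocarbonyl compound.

Now the calculation. The saddle point and the minima on both sides were optimised at B3LYP-D3(BJ)/def2-SVP in the gas phase. Every other level is a single point on those geometries. What is open? How high is the barrier at each level? What is the reaction energy at each? How far does each level stand from the geometry's own? I take these questions in that sequence, and I keep one sequence of levels throughout.

Unless something else is named, an energy here is an electronic energy at B3LYP-D3(BJ)/def2-SVP in the gas phase and a barrier is counted from the separated molecules. My reference figure for the climb is a 15.9 kcal/mol barrier at B3LYP-D3(BJ)/def2-SVP in the gas phase, in electronic energy, above the separated molecules. The first single point gives a 28.4 kcal/mol barrier at B3LYP/6-31G(d)//B3LYP-D3(BJ)/def2-SVP in the gas phase, in electronic energy, above the separated molecules. The second gives a 27.5 kcal/mol barrier at B3LYP/def2-SVP//B3LYP-D3(BJ)/def2-SVP in the gas phase, in electronic energy, above the separated molecules. The third comes to a 17.3 kcal/mol barrier at M06-2X/6-31G(d)//B3LYP-D3(BJ)/def2-SVP in the gas phase, in electronic energy, above the separated molecules. The fourth comes to a 12.3 kcal/mol barrier at PBE0-D3(BJ)/def2-SVP//B3LYP-D3(BJ)/def2-SVP in the gas phase, in electronic energy, above the separated molecules. The fifth is a 19.4 kcal/mol barrier at ωB97M-V/def2-TZVP//B3LYP-D3(BJ)/def2-SVP in the gas phase, in electronic energy, above the separated molecules.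

Now the two ends of the path. My reference figure here is a -3.5 kcal/mol reaction energy at B3LYP-D3(BJ)/def2-SVP in the gas phase, in electronic energy, between the separate, relaxed molecules of the two sides. The first single point gives a 9.3 kcal/mol reaction energy at B3LYP/6-31G(d)//B3LYP-D3(BJ)/def2-SVP in the gas phase, in electronic energy, between the separate, relaxed molecules of the two sides. The second gives a 9.0 kcal/mol reaction energy at B3LYP/def2-SVP//B3LYP-D3(BJ)/def2-SVP in the gas phase, in electronic energy, between the separate, relaxed molecules of the two sides. The third comes to a -6.2 kcal/mol reaction energy at M06-2X/6-31G(d)//B3LYP-D3(BJ)/def2-SVP in the gas phase, in electronic energy, between the separate, relaxed molecules of the two sides. The fourth comes to a -11.4 kcal/mol reaction energy at PBE0-D3(BJ)/def2-SVP//B3LYP-D3(BJ)/def2-SVP in the gas phase, in electronic energy, between the separate, relaxed molecules of the two sides. The fifth is a -7.0 kcal/mol reaction energy at ωB97M-V/def2-TZVP//B3LYP-D3(BJ)/def2-SVP in the gas phase, in electronic energy, between the separate, relaxed molecules of the two sides.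

That leaves the shifts of the barrier against the geometry's own level, in the same sequence. Going from B3LYP-D3(BJ)/def2-SVP to B3LYP/6-31G(d)//B3LYP-D3(BJ)/def2-SVP, in electronic energy in the gas phase, raises the barrier, counted from the separated molecules, by 12.5 kcal/mol. The dispersion term has its own entry at this point: at B3LYP-D3(BJ)/def2-SVP, in electronic energy, the D3(BJ) dispersion term lowers the barrier, counted from the separated molecules, by 11.6 kcal/mol. Then, going from B3LYP-D3(BJ)/def2-SVP to M06-2X/6-31G(d)//B3LYP-D3(BJ)/def2-SVP, in electronic energy in the gas phase, raises the barrier, counted from the separated molecules, by 1.4 kcal/mol. Next, going from B3LYP-D3(BJ)/def2-SVP to PBE0-D3(BJ)/def2-SVP//B3LYP-D3(BJ)/def2-SVP, in electronic energy in the gas phase, lowers the barrier, counted from the separated molecules, by 3.6 kcal/mol. Finally, going from B3LYP-D3(BJ)/def2-SVP to ωB97M-V/def2-TZVP//B3LYP-D3(BJ)/def2-SVP, in electronic energy in the gas phase, raises the barrier, counted from the separated molecules, by 3.5 kcal/mol.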